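Here is the step on the board; begin with the groups on and next to its reacting atoms: `C[S@:5](=[N:2]C(=O)c1ccco1)[CH:8]1CCC[CH2:3]1>>C[S:5][NH:2]C(=O)c1ccco1.C1C[CH:8]=[CH:3]C1`. The step drawn here, read from left to right, is a syn elimination of a sulfilimine over five centres, the nitrogen taking the beta hydrogen, giving an alkene and a sulfenamide.

What stands on the left? One molecule, a sulfilimine built on a cyclopentane ring of five carbons. Which groups sit at the sulfur? S5 carries a methyl group and the ring carbon C8, it is doubly bonded to N2, and the drawing gives it a fixed configuration. And at the nitrogen? N2 bears an acyl group, a carbonyl whose carbon is joined to a furan ring at the position next to the furan oxygen. Where is the beta hydrogen? You find it as H3 on C3, the ring neighbour of C8. C3 carries two hydrogens as drawn, H3 and one other, and C8 carries one.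

Now compare the two sides bond by bond. Which bond is new? H3-N2 forms. Which are gone? Two bonds break, H3-C3 and C8-S5. C3-C8 rises to a double bond. The sulfur-nitrogen bond is drawn double on the left and single on the right.

What stands on the right? Two molecules. One is the sulfenamide `C[S:5][NH:2]C(=O)c1ccco1`, where N2 carries the former H3 beside its acyl group and S5 has no stereo mark. The other is the alkene `[CH:3]1=[CH:8]CCC1`, cyclopentene, with C3 and C8 as its two doubly bonded carbons, each holding one hydrogen.

The class is one in which one molecule becomes two; each reaction energy is the difference between the separate, relaxed molecules of the two sides: what the product side has, less what the reactant side has; geometries, harmonic frequencies and energies are all computed at B3LYP-D3(BJ)/def2-SVP in the gas phase; each species counts as an ideal gas at 1 atm, 298.15 K; what is called the entropy term is minus the temperature times the change of entropy: plus where entropy is lost, minus where it is gained. This step has an electronic reaction energy of -3.7 kcal/mol; in free energy it stands at -19.6 kcal/mol: a correction of -15.9 kcal/mol. The entropy term alone comes to -13.8 kcal/mol: two molecules move and turn freely where one did, and what was vibration is now free motion; zero-point energy and thermal enthalpy make up the other -2.1 kcal/mol of the correction. Class aside, over 8,900 computed steps in which one molecule becomes two, none larger than 27 non-hydrogen atoms, the corrections centre on a median of -15.2 kcal/mol, with four in five between -17.1 kcal/mol and -13.4 kcal/mol; for a similar step of a class not counted here the rule by the count of molecules says: take 15.2 kcal/mol off its electronic reaction energy; margin 1.9 kcal/mol. The margin is too narrow for some kinds of splitting, though, which take off about 18 kcal/mol. -13.7 kcal/mol is the median correction of 95 counted steps of this one class; four in five of them lie from -15.0 kcal/mol to -13.3 kcal/mol; this step lies under that range. The reaction energy in free energy of a further step of this class is estimated as its electronic reaction energy less 13.7 kcal/mol, the margin being 1.3 kcal/mol, that range's farthest reach from its median, which covers at least four in five of the counted steps; such a margin covers the correction alone and says nothing of how accurate either reaction energy is. For this step the count of molecules alone leads to -18.9 kcal/mol, the calculation to -19.6 kcal/mol: a gap of 0.7 kcal/mol, inside the count's margin of 1.9 kcal/mol. Worked with the class's median, -3.7 kcal/mol less 13.7 kcal/mol comes to -17.4 kcal/mol, which lies 2.2 kcal/mol from the computed -19.6 kcal/mol, outside the class's margin of 1.3 kcal/mol; of the two the rule by the count of molecules lands nearer.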